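The bonds to be made and broken in `CC(=O)c1ccc(/[N:7]=[CH:5]/[CH:4]=[C:8](C)[CH3:9])cc1>>CC(=O)c1ccc([NH:7]/[CH:5]=[CH:4]\[C:8](C)=[CH2:9])cc1` are H9-N7, which forms, and H9-C9, which breaks.

As drawn, from left to right, this step is a [1,5] sigmatropic shift of hydrogen from a methyl group, cis to the imine carbon and facing the lone pair of nitrogen, to the nitrogen of a 1-azadiene, giving a dienamine.

What does the reactant hold at its reacting atoms? N7 is double-bonded to C5 and singly bonded to a benzene ring, which carries an acetyl group para to N7. C5 bears one hydrogen and is joined to C4. C4 bears one hydrogen and is double-bonded to C8. C8 bears two methyl groups, and the carbon of one of them is C9, with H9 among its three hydrogens.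

Which atoms link the two ends of the shift? Five atoms make up the open chain: N7, C5, C4, C8 and C9. H9 leaves one end of this chain, at C9, and binds the other end, at N7.

What happens to the bonds between those ends? C5-N7 drops to a single bond, C4-C5 rises to a double bond, C8-C4 drops to a single bond, and C9-C8 rises to a double bond.

What is new in the product, `[CH2:9]=[C:8](C)/[CH:4]=[CH:5]\[NH:7]c1ccc(C(C)=O)cc1`? N7 now bears the former H9 in a new N-H bond, along with C5 and the benzene ring. C9 is now a methylene end with two hydrogens. As drawn, N7 and C8 stand cis to each other on the new C4-C5 double bond.

Barriers from the reactant at its lowest located minimum, in electronic energy, in the gas phase, on geometries optimised at B3LYP-D3(BJ)/def2-SVP. This step's barrier reads 28.0 kcal/mol at M06-2X/def2-TZVP and 28.8 kcal/mol at ωB97M-V/def2-TZVP, a move by +0.8 kcal/mol. The median move among 193 steps of its class computed alike is +0.5 kcal/mol; the middle eight tenths reach from +0.2 kcal/mol to +0.8 kcal/mol: this step lies at the upper edge of that span. For a next step computed alike expect the barrier at ωB97M-V/def2-TZVP within 0.3 kcal/mol of its barrier at M06-2X/def2-TZVP plus the class's median: in eight of ten cases or more a counted step stayed within the allowance. For this step the sum of 28.0 kcal/mol and the median is 28.5 kcal/mol; the barrier at ωB97M-V/def2-TZVP is 28.8 kcal/mol, 0.3 kcal/mol away, within the allowance; without the median the distance is 0.8 kcal/mol. This step is itself among the 193 steps counted.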